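What do the drawn structures say before any energy is asked for? In the reactant `[H]/N=[C:7](/N)[CH:4](C)/[C-:6]=[O+:5]/[H]`, C4 is a saturated carbon that carries a methyl group, one hydrogen, the amidine carbon C7 and the carbon C6. C7 itself bears an imine nitrogen and an amino group. C6 is drawn with a negative formal charge and has only two neighbours, C4 and O5, while O5 is protonated and drawn with a positive formal charge. In the product `[H]/N=[C:7](N)\[C:6]([OH:5])=[CH:4]\C`, the amidine carbon sits on C6, O5 is a plain hydroxyl group, and C4 keeps its methyl group and its hydrogen.

Which bonds have to change for that? C6-C7 forms and C7-C4 breaks, so the whole amidine group moves from one carbon to its neighbour. C6-O5 drops to a single bond, and C6-C4 rises to a double bond. At the saddle point C4, C6 and C7 make a three-membered ring of reacting atoms, and the changing bond to O5 lies outside that ring.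

How high is the pass, and how far does that number depend on the level that is asked? A convention has to be fixed before any answer: barriers are counted from the minimum at the reactant end of the path; unless something else is named they are given in electronic energy, in the gas phase, at B3LYP-D3(BJ)/def2-SVP. The saddle point and the minima on both sides were optimised at B3LYP-D3(BJ)/def2-SVP, and every other level is a single point on those geometries.

What does leaving out the dispersion term do to the number? Here in electronic energy in the gas phase, the change from B3LYP-D3(BJ)/def2-SVP to B3LYP/def2-SVP//B3LYP-D3(BJ)/def2-SVP moves the barrier, counted from the minimum at the reactant end of the path, by 0.3 kcal/mol, which counts as about the same.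

And what does the other level do? In that case in electronic energy in the gas phase, the change from B3LYP-D3(BJ)/def2-SVP to M06-2X/def2-TZVP//B3LYP-D3(BJ)/def2-SVP moves the barrier, counted from the minimum at the reactant end of the path, by 0.4 kcal/mol, which counts as about the same.

With the shifts known, what are the barriers themselves? The calculation finds that on the geometries optimised at B3LYP-D3(BJ)/def2-SVP, the saddle point's and those of the minima on both sides, the barrier in electronic energy above the minimum at the reactant end of the path in the gas phase comes to 19.4 kcal/mol at B3LYP-D3(BJ)/def2-SVP, 19.1 kcal/mol at B3LYP/def2-SVP and 19.9 kcal/mol at M06-2X/def2-TZVP.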